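Picture what the forecaster thought on seeing the two molecules: a linear three-atom unit of carbon, nitrogen and oxygen would add across a carbon-carbon double bond and close a ring in one go. Let us look at the drawing ourselves before we go on with that reasoning. The whole change is `CC(C)[C:6]#[N+:8][O-:4].C/[CH:7]=[CH:5]/C=O>>CC(C)[C:6]1=[N:8][O:4][C@@H:5](C=O)[C@@H:7]1C`. For the names we will use, partner A is `CC(C)[C:6]#[N+:8][O-:4]`, which bears O4, C6 and N8, and partner B is `C/[CH:7]=[CH:5]/C=O`, which bears C5 and C7. C6 carries an isopropyl group, C7 a methyl group, and C5 the aldehyde group. C6-C7 forms and O4-C5 forms, and the product as drawn is a five-membered ring with a carbon-nitrogen double bond in it.

Now back to the forecast. The forecaster reasoned that the aldehyde group would pull electron density out of the double bond and leave C7 as the site most open to attack. It mistook C6 for the nucleophilic end of the three-atom unit, which in a nitrile oxide like this one is the oxygen, and so reasoned that the carbon-carbon contact should be the shorter of the two at the saddle point. By the same mistake, the oxygen end was thought to be the weaker nucleophile, and the forecaster expected the carbon-oxygen contact to trail. What about the height of the climb? The forecaster thought the methyl group on C7 would blunt the electrophilic character there a little, yet it expected the two partners to suit each other and the barrier to stay moderate. And the position of the saddle point? The forecaster argued that a cycloaddition of this kind should release a great deal of energy and should have long forming bonds, so it expected a transition state close to the starting side.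

You now have the expectations; let us go through the computed saddle point item by item. Its reacting atoms form a ring of five atoms, with the enal s-cis, and the structure has a single imaginary frequency of 387i cm-1. Where does the carbon-carbon contact stand? The optimised geometry has C6-C7 measuring 2.09 Å at the transition state, against C6-C7 measuring 1.52 Å at the product end of the path. On that distance, the blind forecast of 2.18 Å for C6-C7 at the transition state is 0.09 Å longer than the calculated value and counts as a hit. And the oxygen end? Here you find O4-C5 measuring 2.40 Å, which ends as O4-C5 measuring 1.44 Å at the product end of the path. The blind forecast of 2.40 Å for O4-C5 at the transition state is exactly the calculated value and counts as a hit.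

Lengths are one way to ask how far a bond has come; bond orders are another. One word on terms: by bond order is meant the Wiberg bond order in the IAO basis, by charge the IAO charge, at B3LYP-D3(BJ)/def2-SVP. Counted that way, C6-C7 has covered 37% of the way to its product bond order at the transition state, and O4-C5 has covered 20% of the way to its product bond order. For the pair, the two forming bonds have made 28% of their change in bond order on average. Regarding the place of the saddle point along the way, the blind forecast that the transition state would be early holds: the transition state is early.

How is the energy of that structure made up? A convention comes before any energy: unless something else is named, an energy here is an electronic energy at ωB97M-V/def2-TZVP on geometries from B3LYP-D3(BJ)/def2-SVP in the gas phase, and a barrier is counted from the separated molecules. Bending the fragments costs something, and the electronic distortion energy of partner A at B3LYP-D3(BJ)/def2-SVP in the gas phase, 18.4 kcal/mol, is larger than that of partner B, 7.3 kcal/mol. Against that cost stands an electronic interaction energy of -19.1 kcal/mol between the two distorted partners at the transition state at B3LYP-D3(BJ)/def2-SVP in the gas phase.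

How high, then, is the climb? The answer depends on the functional you ask, and you can see the spread for yourself: with the saddle point and the minima on both sides kept as optimised at B3LYP-D3(BJ)/def2-SVP, the barrier in electronic energy above the separated molecules in the gas phase comes to 6.7 kcal/mol at B3LYP-D3(BJ)/def2-SVP, 15.6 kcal/mol at M06-2X/def2-TZVP, 12.9 kcal/mol at ωB97X-D/6-311+G(d,p), 14.6 kcal/mol at ωB97X-D/def2-TZVP and 12.5 kcal/mol at ωB97M-V/def2-TZVP. As to the height, the blind forecast of 13.5 kcal/mol for the barrier in electronic energy above the separated molecules at ωB97M-V/def2-TZVP//B3LYP-D3(BJ)/def2-SVP in the gas phase lies 1.0 kcal/mol over the calculated value and counts as a hit.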